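`[CH2:2]=[N+:3]=[N-:1].c1ccc([C:6]#[CH:4])nc1`

Notes to self, diazomethane onto two terminal alkynes. The one thing that varies is the group on C6, an alkyne carbon, while C4 at the other alkyne end carries only its hydrogen. The 2-pyridyl member: `[CH2:2]=[N+:3]=[N-:1].c1ccc([C:6]#[CH:4])nc1>>c1ccc([C:6]2=[CH:4][N:1]=[N:3][CH2:2]2)nc1`. The methoxymethyl member: `[CH2:2]=[N+:3]=[N-:1].COC[C:6]#[CH:4]>>COC[C:6]1=[CH:4][N:1]=[N:3][CH2:2]1`. The 2-pyridyl ring is joined to C6 through the ring carbon beside the ring nitrogen. The methoxymethyl group is joined to C6 through a methylene carbon that bears the oxygen. Read off the drawing: C2-C6 forms, N1-C4 forms, and the product is a five-membered ring. C2-N3 drops to a single bond and C6-C4 drops to a double bond. So the varied group stands directly on an atom that takes a new bond, and the diazomethane partner is the same in both members.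

Now what one would expect from those structures alone. The forecaster reasoned that diazomethane would attack through its filled orbital into the empty orbital of the alkyne. It expected any group that lowers that empty orbital to speed the addition. It reasoned that the electron-poor 2-pyridyl ring would do this through conjugation with the triple bond. The methoxymethyl group would offer no such conjugation and should behave much like an alkyl group. The forecaster concluded that the 2-pyridyl member should have the lower barrier, and it guessed the size of the gap as well.

Here the level is ωB97M-V/def2-TZVP//B3LYP-D3(BJ)/def2-SVP in the gas phase, energies are told in electronic energy and a barrier is measured from the separated molecules, save where something else is named. On the direction: the blind forecast that the 2-pyridyl member would have the lower barrier holds: the barrier in electronic energy above the separated molecules at ωB97M-V/def2-TZVP//B3LYP-D3(BJ)/def2-SVP in the gas phase for the 2-pyridyl member, 12.9 kcal/mol, is lower than that for the methoxymethyl member, 16.0 kcal/mol. The blind forecast of 3.0 kcal/mol for the gap by which the 2-pyridyl member would lie below the other, both barriers taken in electronic energy above the separated molecules at ωB97M-V/def2-TZVP//B3LYP-D3(BJ)/def2-SVP in the gas phase, came out 0.1 kcal/mol too small, which counts as a hit. In the calculation, the barrier in electronic energy above the separated molecules at ωB97M-V/def2-TZVP//B3LYP-D3(BJ)/def2-SVP in the gas phase of the 2-pyridyl member lies 3.1 kcal/mol below that of the methoxymethyl member. The calculation also has a second pair of barriers: the barrier in electronic energy above the separated molecules at B3LYP-D3(BJ)/def2-SVP in the gas phase for the methoxymethyl member, 12.7 kcal/mol, is higher than that for the 2-pyridyl member, 9.1 kcal/mol.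

Now the two transition states, each with the reacting atoms in a ring of five atoms. The bond orders are of Wiberg's kind, in the IAO basis and the charges are IAO charges, at B3LYP-D3(BJ)/def2-SVP. The group sits on C6. The bond to ask about is C2-C6, and then N1-C4. The optimised structure of the 2-pyridyl member has C2-C6 at 2.22 Å and N1-C4 at 2.42 Å at the transition state of the 2-pyridyl member. The methoxymethyl member has C2-C6 at 2.25 Å and N1-C4 at 2.31 Å at the transition state of the methoxymethyl member. Across the reacting atoms, the two members are about the same in the C2-C6 distance, the charge on C2, the charge on N1, the charge on C6 and the charge on C4, all at the transition state. At C4, N1-C4 at the transition state of the 2-pyridyl member, 2.42 Å, is longer than that bond at the transition state of the methoxymethyl member, 2.31 Å. As for the place on the path, the transition state is early in both members. The step ends in the ring product, and the reaction energy in electronic energy between the separate, relaxed molecules of the two sides at ωB97M-V/def2-TZVP//B3LYP-D3(BJ)/def2-SVP in the gas phase for the 2-pyridyl member, -60.0 kcal/mol, is lower than that for the methoxymethyl member, -57.3 kcal/mol.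

Does the N1-C4 distance at the transition state go along with the barrier in this pair?

In this pair the lower barrier in electronic energy above the separated molecules at ωB97M-V/def2-TZVP//B3LYP-D3(BJ)/def2-SVP in the gas phase goes with the longer N1-C4 distance at the transition state.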